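The opening thought on seeing the two structures goes to the ring they close: `Fc1ccccc1[C:8]#[N+:7][O-:3].CC(=O)[C:1]#[CH:4]>>CC(=O)[c:1]1[c:8](-c2ccccc2F)[n:7][o:3][cH:4]1`. The step drawn here, read from left to right, is a 1,3-dipolar cycloaddition of a nitrile oxide to an alkyne. Partner A is `[O-:3][N+:7]#[C:8]c1ccccc1F`, which bears O3, N7 and C8, and partner B is `[CH:4]#[C:1]C(C)=O`, which bears C1 and C4.

Two bonds form, C8-C1 and O3-C4, so a five-membered ring closes with N7 between O3 and C8. C1 bears the acetyl group, C8 bears the fluorinated benzene ring, and C4 bears a hydrogen.

What height of barrier should these groups give? The forecaster reasoned that the acetyl group on C1 should polarise the alkyne and make C4 its electrophilic end. It mistook C8 for the nucleophilic end of the dipole and O3 for the less nucleophilic end, though in a nitrile oxide the nucleophilic end is the oxygen. From that mistaken premise, the forecaster concluded that pairing C8 with C1 and O3 with C4 would be the less matched choice and would push the barrier up. It thought that conjugation of the fluorinated ring with the dipole would raise the barrier further.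

What distances should the reacting atoms keep at the transition state? The forecaster reasoned that the carbon end of the dipole should carry the larger frontier orbital lobe and form the stronger bond, but it was probably mistaken about the lobe, which is larger on oxygen in the HOMO and on carbon only in the LUMO. It concluded that the carbon-carbon distance would be the shorter one and that the carbon-oxygen distance would be noticeably longer.

Where on the path should the transition state lie? The forecaster judged that the large release of energy on closing the ring should place it early.

Now the calculation. Unless something else is named, an energy here is an electronic energy at ωB97M-V/def2-TZVP on geometries from B3LYP-D3(BJ)/def2-SVP in the gas phase and a barrier is counted from the separated molecules. What is the energy balance of the whole step? The calculation arrives at a reaction energy of -87.0 kcal/mol between the separate, relaxed molecules of the two sides, in electronic energy at ωB97M-V/def2-TZVP//B3LYP-D3(BJ)/def2-SVP in the gas phase.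

How high is the barrier? A first figure is a barrier of 6.1 kcal/mol above the separated molecules, in electronic energy at B3LYP-D3(BJ)/def2-SVP in the gas phase. The second figure is a barrier of 9.8 kcal/mol above the separated molecules, in electronic energy at ωB97M-V/def2-TZVP//B3LYP-D3(BJ)/def2-SVP in the gas phase. The blind forecast of 13.0 kcal/mol for the barrier in electronic energy above the separated molecules at ωB97M-V/def2-TZVP//B3LYP-D3(BJ)/def2-SVP in the gas phase proved 3.2 kcal/mol too high.

What is the energy at the saddle point spent on? The 18.0 kcal/mol of electronic energy to distort partner A, the 5.4 kcal/mol of electronic energy to distort partner B and the electronic interaction energy of -17.3 kcal/mol between them add up to the barrier of 6.1 kcal/mol in electronic energy above the separated molecules at B3LYP-D3(BJ)/def2-SVP in the gas phase. Between the two partners, the electronic distortion energy of partner A at B3LYP-D3(BJ)/def2-SVP in the gas phase, 18.0 kcal/mol, is larger than that of partner B, 5.4 kcal/mol. The frontier orbitals of the pair come next: the gap from the HOMO of partner A to the LUMO of partner B at B3LYP-D3(BJ)/def2-SVP, 4.8 eV, is smaller than the gap from the HOMO of partner B to the LUMO of partner A at B3LYP-D3(BJ)/def2-SVP, 5.7 eV.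

The carbon-carbon contact at the transition state comes out as a C8-C1 distance of 2.27 Å at the transition state. The forecast of 2.20 Å for C8-C1 proved 0.07 Å too short, which counts as a hit. Across the other end of the forming ring lies an O3-C4 distance of 2.15 Å, and the forecast of 2.45 Å for O3-C4 proved 0.30 Å too long. The new ring then carries a C8-C1 distance of 1.44 Å at the product end of the path and an O3-C4 distance of 1.33 Å.

How far have the changing bonds come at the saddle point? The charges are IAO charges and the bond orders are of Wiberg's kind, in the IAO basis, at B3LYP-D3(BJ)/def2-SVP. The two new contacts carry a C8-C1 bond order of 0.23 at the transition state and an O3-C4 bond order of 0.27. The bonds already present in the partners stand at an N7-O3 bond order of 1.40, a C8-N7 bond order of 2.11 and a C1-C4 bond order of 2.53. Charge crosses as well: partner A has given up 0.06 e of charge at the transition state, and partner B has taken up 0.06 e of charge at the transition state. Counted over the whole path, C8-C1 stands at 19% of its change in bond order at the transition state, and O3-C4 stands at 22% of its change in bond order. At the transition state, O3-C4 and C8-C1 are about equally far along, with a synchronicity of 0.94 at the transition state. On average the two forming bonds stand at 20% of their change in bond order at the transition state. Along the path the bonds change in one stage. The blind forecast that the transition state would be early holds: this is an early transition state.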